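In `Br[C:6]#[N+:3][O-:7]` and `C/[CH:1]=[CH:2]/c1cccc(Cl)c1` two bonds have to form: C6 and O7 of the one each take a new bond to the other, at C1 or at C2. None breaks outright. The double bond C1-C2 drops to a single bond, and C6-N3, drawn as a triple bond in the reactant, is drawn as a double bond in the product. N3 carries a formal plus charge and O7 a formal minus charge in the reactant, and both are neutral as drawn in the product. The bromine stays on C6 throughout, C1 keeps its methyl group, and C2 keeps its chlorinated aryl ring. A ring of five atoms closes.

The ends can be paired in two ways. On path 1, C6-C1 and O7-C2 form, and the product is `C[C@@H:1]1[C:6](Br)=[N:3][O:7][C@H:2]1c1cccc(Cl)c1`. Its ring runs C1, C6, N3, O7, C2 and back to C1, with the oxygen on the carbon that bears the aryl ring. On path 2, C6-C2 and O7-C1 form, and the product is `C[C@@H:1]1[O:7][N:3]=[C:6](Br)[C@H:2]1c1cccc(Cl)c1`. Its ring runs C1, O7, N3, C6, C2 and back to C1, with the oxygen on the carbon that bears the methyl group. What do the two saddle points look like, how high does each barrier stand, and where do the two paths differ?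

To follow the new bonds, note that charges are IAO charges and bond orders are Wiberg bond orders in the IAO basis, at B3LYP-D3(BJ)/def2-SVP. On path 1 the reacting atoms form a ring of five atoms at the transition state. How far have the two new bonds come there? C6-C1 has made 27% of its change in bond order at the transition state of path 1, and O7-C2 has made 16% of its change in bond order.

Path 2 pairs the ends the other way, and its reacting atoms form a ring of five atoms as well. What has happened to its two new bonds at the saddle point? C6-C2 has made 26% of its change in bond order at the transition state of path 2, and O7-C1 has made 22% of its change in bond order. Where do the two saddle points stand on the way from the starting molecules to the ring? The transition state is early in both paths.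

Now the heights. Unless something else is named, an energy here is an electronic energy at ωB97M-V/def2-TZVP on geometries from B3LYP-D3(BJ)/def2-SVP in the gas phase and a barrier is counted from the separated molecules. Both paths start from the same two molecules. From path 1 to path 2 the barrier in electronic energy above the separated molecules at ωB97M-V/def2-TZVP//B3LYP-D3(BJ)/def2-SVP in the gas phase goes down by 1.1 kcal/mol, from 9.9 kcal/mol to 8.8 kcal/mol. On these barriers, path 2 is favoured over path 1, of the paths computed.

Where do the two transition states differ in charge? Start with the atoms that arrive from the bromine-bearing molecule: the two paths are about the same in the charge on C6 and the charge on O7, all at the transition state. The alkene carbons are the next place to look. The atom that bonds to C6 is C1 on path 1 and C2 on path 2. Path 1 shows -0.12 e on C1 at the transition state of path 1 and -0.12 e on C2. Path 2 shows -0.15 e on C2 at the transition state of path 2 and -0.07 e on C1.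

What of the two products? They hold the same atoms, and their rings differ in which carbon carries the oxygen. The reaction energy in electronic energy between the separate, relaxed molecules of the two sides at ωB97M-V/def2-TZVP//B3LYP-D3(BJ)/def2-SVP in the gas phase on path 1, -56.6 kcal/mol, is higher than that on path 2, -57.7 kcal/mol.

And the barriers at the level that supplied the geometries? The barrier in electronic energy above the separated molecules at B3LYP-D3(BJ)/def2-SVP in the gas phase on path 1, 4.5 kcal/mol, and that on path 2, 4.3 kcal/mol, are about the same.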